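I start with the drawing: `C[SiH:9](C)[O:1]/[C:6](C(F)(F)F)=[CH:4]\[C:5](CC#N)=[O:8]>>C[SiH:9](C)[O:8]/[C:5](CC#N)=[CH:4]\[C:6](C(F)(F)F)=[O:1]`. A dimethylsilyl group sits on O1. O1 sits on C6, and C6 also carries the trifluoromethyl group. C6 is double-bonded to C4, a carbon with one hydrogen. C4 is joined to C5, and C5 carries the carbonyl oxygen O8 and a methylene that bears the cyano group. On the right of the arrow, the silicon sits on O8 and O1 is the carbonyl oxygen on C6. So O8-Si9 forms and O1-Si9 breaks. C5-C4 rises to a double bond, and so does C6-O1. O8-C5 drops to a single bond, and so does C4-C6.

As drawn, from left to right, this step is a 1,5-shift of a silyl group between the two oxygens of a silyl enol ether of a 1,3-dicarbonyl compound.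

Now I have my questions. How high is the saddle point? From which starting point do I count it? Does the number move when the level changes? Does it move in a continuum solvent? Where does the step end up?

I need a convention for the count: barriers are counted from the reactant at its lowest located minimum; unless something else is named they are given in electronic energy, in the gas phase, at ωB97M-V/def2-TZVP//B3LYP-D3(BJ)/def2-SVP. The calculation gives a barrier in electronic energy above the reactant at its lowest located minimum at ωB97M-V/def2-TZVP//B3LYP-D3(BJ)/def2-SVP in the gas phase that comes to 11.4 kcal/mol.

Next, the zero. The path has a minimum at its reactant end, and that is a starting point of its own. From that point I have a barrier in electronic energy above the minimum at the reactant end of the path at ωB97M-V/def2-TZVP//B3LYP-D3(BJ)/def2-SVP in the gas phase that comes to 10.7 kcal/mol.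

Now I keep the geometries and change the level. The barrier in electronic energy above the reactant at its lowest located minimum in the gas phase, always with the saddle point and the minima on both sides as optimised at B3LYP-D3(BJ)/def2-SVP, comes to 12.1 kcal/mol at B3LYP-D3(BJ)/def2-SVP, 13.7 kcal/mol at ωB97X-D/6-311+G(d,p), 11.9 kcal/mol at ωB97X-D/def2-SVP, 12.8 kcal/mol at ωB97X-D/def2-TZVP and 11.4 kcal/mol at ωB97M-V/def2-TZVP.

I take the levels one at a time against the level of the geometry. Set against B3LYP-D3(BJ)/def2-SVP, ωB97X-D/def2-SVP//B3LYP-D3(BJ)/def2-SVP moves the barrier, counted from the reactant at its lowest located minimum, by 0.2 kcal/mol, which counts as about the same, both in electronic energy in the gas phase. I go on to the next one. Set against B3LYP-D3(BJ)/def2-SVP, ωB97X-D/def2-TZVP//B3LYP-D3(BJ)/def2-SVP moves the barrier, counted from the reactant at its lowest located minimum, by 0.8 kcal/mol, which counts as about the same, both in electronic energy in the gas phase. One remains. Set against B3LYP-D3(BJ)/def2-SVP, ωB97X-D/6-311+G(d,p)//B3LYP-D3(BJ)/def2-SVP raises the barrier, counted from the reactant at its lowest located minimum, by 1.6 kcal/mol, both in electronic energy in the gas phase.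

Solvent comes last. I begin with one solvent under two continuum models. Going from the gas phase to a conductor-like polarizable continuum model of toluene at B3LYP-D3(BJ)/def2-SVP, in electronic energy, moves the barrier, counted from the reactant at its lowest located minimum, by 0.4 kcal/mol, which counts as about the same. I switch to the other model. Going from the gas phase to the SMD (solvation model based on density) continuum model of toluene at B3LYP-D3(BJ)/def2-SVP, in electronic energy, moves the barrier, counted from the reactant at its lowest located minimum, by 0.2 kcal/mol, which counts as about the same. Then I change the solvent and repeat both models. Going from the gas phase to a conductor-like polarizable continuum model of acetonitrile at B3LYP-D3(BJ)/def2-SVP, in electronic energy, moves the barrier, counted from the reactant at its lowest located minimum, by 0.8 kcal/mol, which counts as about the same. I finish the pair. Going from the gas phase to the SMD (solvation model based on density) continuum model of acetonitrile at B3LYP-D3(BJ)/def2-SVP, in electronic energy, lowers the barrier, counted from the reactant at its lowest located minimum, by 1.1 kcal/mol.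

That leaves the far end of the path. The step has a 2.0 kcal/mol reaction energy in electronic energy between the minima at the two ends of the path at ωB97M-V/def2-TZVP//B3LYP-D3(BJ)/def2-SVP in the gas phase. It shows a 1.4 kcal/mol reaction energy in electronic energy between the minima at the two ends of the path at B3LYP-D3(BJ)/def2-SVP in the gas phase.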